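In `C[C:7](C)=[C:3]=O.O=[C:1]=[O:5]>>C[C:7]1(C)[C:1](=O)[O:5][C:3]1=O`, two methyl groups sit on C7, and its neighbour C3 carries one oxygen atom by a double bond. A class here gathers steps in which the same bonds change; in this step a carbon-carbon bond forms, a carbon-oxygen bond forms, a carbon-carbon double bond becomes a single bond and a carbon-oxygen double bond becomes a single bond; its fellow members are steps that start from two molecules, from a public data set, recomputed here. Of a structure only the changing bonds, and which of them have an atom in common, decide on membership; 10 non-hydrogen atoms is the largest member's size. The ketene `C[C:7](C)=[C:3]=O` is dimethylketene: a double bond joins C7 to C3, which makes C3 the central carbon of two adjacent double bonds. The partner `O=[C:1]=[O:5]` is carbon dioxide, whose central atom C1 carries two doubly bonded oxygen atoms, one of them O5, and no other group. The new bond C7-C1 forms between the methyl-bearing carbon of the ketene and the carbon of carbon dioxide. The new bond C3-O5 forms between the central carbon of the ketene and one oxygen of carbon dioxide. C7-C3 drops to a single bond, and C1-O5 drops to a single bond. At the saddle point, the reacting atoms C7, C1, O5 and C3 form a ring of four atoms. The product is a cyclic anhydride: C7 now bears two methyl groups, C1 and C3, while C1 and C3 each bear one carbonyl oxygen and share the ring oxygen O5. Both barriers are electronic energies in the gas phase, counted from the separated molecules, on geometries from B3LYP-D3(BJ)/def2-SVP. This step's barrier reads 26.5 kcal/mol at B3LYP-D3(BJ)/def2-SVP and 27.3 kcal/mol at ωB97M-V/def2-TZVP, a move by +0.8 kcal/mol. Its class, 193 steps computed alike, has a median of +1.0 kcal/mol for that change, with eight of ten from -0.5 kcal/mol to +3.1 kcal/mol: this step lies inside that span. The class's median move, +1.0 kcal/mol, is smaller than the allowance, so it is the allowance that counts; what carries over to a next step computed alike is the barrier at B3LYP-D3(BJ)/def2-SVP plus the class's median, with an allowance of 2.1 kcal/mol, as an estimate of the barrier at ωB97M-V/def2-TZVP: eight of ten or more of the counted steps lay inside. Taken as it is, this step's barrier at B3LYP-D3(BJ)/def2-SVP misses the one at ωB97M-V/def2-TZVP by 0.8 kcal/mol; the sum with the median, 27.5 kcal/mol, is 0.2 kcal/mol off, within the allowance. The 193 steps counted include this step.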